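The frontier orbital energies of the two partners open the analysis of this step, drawn with its reacting atoms labelled as `FC(F)(F)c1ccc([C:4]#[CH:1])cc1.C[S:2][OH:7]>>C[S@:2](/[CH:1]=[CH:4]/c1ccc(C(F)(F)F)cc1)=[O:7]`. Of the two molecules, partner A is `[CH:1]#[C:4]c1ccc(C(F)(F)F)cc1`, which bears C1 and C4, and partner B is `C[S:2][OH:7]`, which bears S2, H7 and O7. The level is ωB97M-V/def2-TZVP//B3LYP-D3(BJ)/def2-SVP in the gas phase and the energies are given in electronic energy, unless something else is named; a barrier is counted from the separated molecules. Partner A has the HOMO of partner A at -7.0 eV at B3LYP-D3(BJ)/def2-SVP and the LUMO of partner A at -1.7 eV at B3LYP-D3(BJ)/def2-SVP. Partner B has the HOMO of partner B at -6.1 eV at B3LYP-D3(BJ)/def2-SVP and the LUMO of partner B at -0.1 eV at B3LYP-D3(BJ)/def2-SVP. Which pairing of an occupied orbital with an empty one is the closer? The gap from the HOMO of partner B to the LUMO of partner A at B3LYP-D3(BJ)/def2-SVP, 4.4 eV, is smaller than the gap from the HOMO of partner A to the LUMO of partner B at B3LYP-D3(BJ)/def2-SVP, 7.0 eV. Whether electrons really travel that way is a question for the transition state.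

As drawn, from left to right, this step is a syn addition of a sulfenic acid to an alkyne over five centres, giving the vinyl sulfoxide.

The drawn structures say what has to change. In partner A, C1 is the terminal carbon of the triple bond and carries one hydrogen, while C4 carries the benzene ring, whose para position holds the trifluoromethyl group. In partner B, S2 carries a methyl group and O7, and O7 carries H7. Two bonds form, C1-S2 and C4-H7, and one breaks, O7-H7. The triple bond between C4 and C1 becomes a double bond, and so does the single bond between S2 and O7. Does H7 leave O7 as it reaches C4, or does one of these events run ahead? How far has each bond come at the saddle point, and in how many stages does the path run?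

The optimised saddle point, with a single imaginary frequency of 643i cm-1, has C4-H7 at 1.50 Å and C1-S2 at 2.33 Å and O7-H7 at 1.13 Å at the transition state. By bond order is meant the Wiberg bond order in the IAO basis, by charge the IAO charge, at B3LYP-D3(BJ)/def2-SVP. On the forming side, C4-H7 stands at 34% of its change in bond order at the transition state, and C1-S2 stands at 48% of its change in bond order. On the breaking side, O7-H7 stands at 34% of its change in bond order. O7-H7 and C4-H7 are about equally far along at the transition state, and along the path O7-H7 and C4-H7 change together. On average the three forming and breaking bonds stand at 39% of their change in bond order at the transition state, and the saddle point is early. The path runs in one stage.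

Which partner gives electrons on the way to this point? Partner B has given up 0.21 e of charge at the transition state, and partner A has taken up 0.21 e of charge at the transition state. The sulfur atom has a charge of 0.33 e on S2 at the reactant end of the path and a charge of 0.65 e on S2 at the transition state. The aryl-bearing alkyne carbon has a charge of -0.02 e on C4 at the reactant end of the path and a charge of -0.19 e on C4 at the transition state.

How high is the barrier? The calculation gives a barrier in electronic energy above the separated molecules at ωB97M-V/def2-TZVP//B3LYP-D3(BJ)/def2-SVP in the gas phase that comes to 14.5 kcal/mol. What does bending each partner into shape cost, and what does their interaction pay back? The 19.4 kcal/mol of electronic energy to distort partner A, the 15.6 kcal/mol of electronic energy to distort partner B and the electronic interaction energy of -25.9 kcal/mol between them add up to the barrier of 9.1 kcal/mol in electronic energy above the separated molecules at B3LYP-D3(BJ)/def2-SVP in the gas phase. Where does the step end? For the step as a whole, the calculation arrives at a reaction energy in electronic energy between the separate, relaxed molecules of the two sides at ωB97M-V/def2-TZVP//B3LYP-D3(BJ)/def2-SVP in the gas phase that comes to -31.2 kcal/mol.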